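Bonds to make and break, reading off `Cl[C:3]#[N+:8][O-:9].COC(=O)[C:4]#[C:5]C(F)(F)F>>COC(=O)[c:4]1[o:9][n:8][c:3](Cl)[c:5]1C(F)(F)F`: C3-C5 and O9-C4 are the two to make, and nothing breaks outright. The step drawn here, read from left to right, is a 1,3-dipolar cycloaddition of a nitrile oxide to an alkyne.

The nitrile oxide is `Cl[C:3]#[N+:8][O-:9]`: a chain of three atoms, C3, N8 and O9, with C3 triple-bonded to N8, a formal plus charge on N8 and a formal minus charge on O9. C3 carries the chlorine, its one substituent, and O9 is terminal, with nothing further on it. The alkyne is `COC(=O)[C:4]#[C:5]C(F)(F)F`: C4 and C5 are joined by the triple bond, and neither carbon has a hydrogen. C4 carries the methyl ester group, attached through the carbonyl carbon of the ester. C5 carries the trifluoromethyl group. So each alkyne carbon bears one group, and the two groups differ.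

The product is `COC(=O)[c:4]1[o:9][n:8][c:3](Cl)[c:5]1C(F)(F)F`, a five-membered ring. Going round it: O9, N8, C3, C5, C4, and back to O9. The chlorine is still on C3, the trifluoromethyl group on C5 and the ester group on C4, so the trifluoromethyl group stands on the ring carbon between the other two substituted ring carbons. The ester carbon C4 is the ring neighbour of O9, and the chlorine carbon C3 is the ring neighbour of N8. N8 has no substituent.

Now the account, bond by bond. C3-C5 is the new bond between the carbon bearing the chlorine and the carbon bearing the trifluoromethyl group. O9-C4 is the new bond between the terminal oxygen and the carbon bearing the ester group. C3-N8 and C5-C4, both triple as drawn in the reactants, end as ring bonds of the product. N8 and O9 stay bonded to each other, and the formal charges on them are gone in the product as drawn. No atom leaves and no group moves: every atom of the two reactants is in the product. At the saddle point the reacting atoms C3, N8, O9, C4 and C5 form a ring of five atoms.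

Counted from the complex of the two partners, the energies are electronic, at B3LYP-D3(BJ)/def2-SVP in the gas phase; how far a bond has come is measured by the share made of its change in Wiberg bond order from end to end of the path. This step's barrier is 9.5 kcal/mol and its reaction energy -86.0 kcal/mol. The saddle point in numbers: C3-C5 2.28 Å (bond order 0.23) and O9-C4 2.37 Å (bond order 0.16). There the two forming bonds have come 16% of their way on the mean; in its class, 118 steps computed alike, the median is 18% and eight of ten lie between 16% and 20%: this step lies at the lower edge of that span, within a point of its end. Up to a reaction energy of -76.2 kcal/mol, their median, these steps make up the more downhill half, with saddle points at a median of 17%; the other half at 19%: in this class the bonds have come less far at the saddle points of the more downhill steps; this step is of the more downhill half. Three classes computed alike, in the order of their median reaction energies, each with that median and with the median of how far the bonds have come at its saddle points: this step's own class, 118 steps: -76.2 kcal/mol, 18%; 415 steps of the kind a 1,3-dipolar cycloaddition of a nitrone to an alkene: -20.9 kcal/mol, 39%; 45 steps of the kind a loss of dihydrogen from a cyclohexa-1,4-diene to an arene: -3.4 kcal/mol, 47%. In this step's class the bonds have come within 2 points of the class's median in eight of ten or more of the steps: so much to allow for on a next step of the class; less far the more downhill that next step is.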